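Read from the drawing of `CC(C)(C)/[CH:8]=[N+:9](/C)[O-:7].C[CH:3]=[CH2:2]>>CC(C)(C)[C@@H:8]1[N:9](C)[O:7][CH2:2][C@@H:3]1C`, C8 carries a tert-butyl group and N9 carries a methyl group beside O7, while C3 carries a methyl group and C2 is a methylene end.

The step drawn here, read from left to right, is a 1,3-dipolar cycloaddition of a nitrone to an alkene.

C8-C3 forms and O7-C2 forms, and these two new bonds close a ring through C8, N9, O7, C2 and C3. C8-N9 drops to a single bond, and C3-C2 drops to a single bond. The saddle point of this step is the exo one, and its reacting atoms form a ring of five atoms.

The forecaster reasoned that none of these groups would activate the reaction strongly. One would expect the cost of distorting both partners to set the barrier. The forecaster judged that the tert-butyl group would raise it somewhat. The forecaster argued that two pi bonds would give way to two sigma bonds. The reaction should therefore run downhill in electronic energy.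

How high does the saddle point stand? Unless something else is named, barriers are counted from the separated molecules and given in electronic energy, in the gas phase, at ωB97M-V/def2-TZVP//B3LYP-D3(BJ)/def2-SVP. On that footing the calculation gives a 24.3 kcal/mol barrier at ωB97M-V/def2-TZVP//B3LYP-D3(BJ)/def2-SVP in the gas phase, in electronic energy, above the separated molecules. The blind forecast of 15.5 kcal/mol for the barrier in electronic energy above the separated molecules at ωB97M-V/def2-TZVP//B3LYP-D3(BJ)/def2-SVP in the gas phase lies 8.8 kcal/mol under the calculated value.

The same saddle point can be quoted in other kinds of energy. Including zero-point energy yields a 26.2 kcal/mol barrier at ωB97M-V/def2-TZVP//B3LYP-D3(BJ)/def2-SVP in the gas phase, in electronic energy with zero-point energy, above the separated molecules. The enthalpy counterpart is a 25.3 kcal/mol barrier at ωB97M-V/def2-TZVP//B3LYP-D3(BJ)/def2-SVP in the gas phase, in enthalpy, above the separated molecules. Free energy brings the climb to a 39.3 kcal/mol barrier at ωB97M-V/def2-TZVP//B3LYP-D3(BJ)/def2-SVP in the gas phase, in free energy (harmonic, 1 atm), above the separated molecules. The treatment of low modes after Grimme gives each vibration an entropy between that of a harmonic oscillator and that of a free rotor, the softer the vibration the closer to the rotor, while zero-point energy and enthalpy stay harmonic. That treatment yields a 39.5 kcal/mol barrier at ωB97M-V/def2-TZVP//B3LYP-D3(BJ)/def2-SVP in the gas phase, in free energy (low modes after Grimme, 1 atm), above the separated molecules. A change of standard state gives a 37.4 kcal/mol barrier at ωB97M-V/def2-TZVP//B3LYP-D3(BJ)/def2-SVP in the gas phase, in free energy (harmonic, 1 M), above the separated molecules. The same change, applied with the low-mode treatment, gives a 37.6 kcal/mol barrier at ωB97M-V/def2-TZVP//B3LYP-D3(BJ)/def2-SVP in the gas phase, in free energy (low modes after Grimme, 1 M), above the separated molecules.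

The level of theory is the next variable. Keeping the structures of the saddle point and of the minima on both sides as B3LYP-D3(BJ)/def2-SVP gave them, the barrier in electronic energy above the separated molecules in the gas phase is 18.5 kcal/mol at B3LYP-D3(BJ)/def2-SVP, 20.2 kcal/mol at M06-2X/6-31G(d), 18.0 kcal/mol at PBE0-D3(BJ)/def2-SVP, 23.4 kcal/mol at ωB97X-D/6-311+G(d,p) and 24.3 kcal/mol at ωB97M-V/def2-TZVP. Set against the level of the geometry itself, from B3LYP-D3(BJ)/def2-SVP to M06-2X/6-31G(d)//B3LYP-D3(BJ)/def2-SVP the barrier, counted from the separated molecules, rises by 1.7 kcal/mol; both barriers are in electronic energy in the gas phase. In the same comparison, from B3LYP-D3(BJ)/def2-SVP to PBE0-D3(BJ)/def2-SVP//B3LYP-D3(BJ)/def2-SVP the barrier, counted from the separated molecules, moves by 0.5 kcal/mol: the two values count as about the same; both barriers are in electronic energy in the gas phase. Last in this series, from B3LYP-D3(BJ)/def2-SVP to ωB97X-D/6-311+G(d,p)//B3LYP-D3(BJ)/def2-SVP the barrier, counted from the separated molecules, rises by 4.9 kcal/mol; both barriers are in electronic energy in the gas phase.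

Continuum solvent models come at the end of the list. In the first pair, the barrier, counted from the separated molecules, rises by 2.7 kcal/mol on the way from the gas phase into a conductor-like polarizable continuum model of acetonitrile, at B3LYP-D3(BJ)/def2-SVP, in electronic energy, and the barrier, counted from the separated molecules, rises by 2.5 kcal/mol on the way from the gas phase into the SMD (solvation model based on density) continuum model of acetonitrile, at B3LYP-D3(BJ)/def2-SVP, in electronic energy. In the second pair, the barrier, counted from the separated molecules, rises by 1.5 kcal/mol on the way from the gas phase into a conductor-like polarizable continuum model of toluene, at B3LYP-D3(BJ)/def2-SVP, in electronic energy, and the barrier, counted from the separated molecules, rises by 1.8 kcal/mol on the way from the gas phase into the SMD (solvation model based on density) continuum model of toluene, at B3LYP-D3(BJ)/def2-SVP, in electronic energy.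

The path ends at the ring product. The step has a -19.1 kcal/mol reaction energy at B3LYP-D3(BJ)/def2-SVP in the gas phase, in electronic energy, between the minima at the two ends of the path. It also has a -23.4 kcal/mol reaction energy at ωB97M-V/def2-TZVP//B3LYP-D3(BJ)/def2-SVP in the gas phase, in electronic energy, between the minima at the two ends of the path. The calculation adds a -26.8 kcal/mol reaction energy at ωB97M-V/def2-TZVP//B3LYP-D3(BJ)/def2-SVP in the gas phase, in electronic energy, between the separate, relaxed molecules of the two sides. The blind forecast of -29.0 kcal/mol for the reaction energy in electronic energy between the separate, relaxed molecules of the two sides at ωB97M-V/def2-TZVP//B3LYP-D3(BJ)/def2-SVP in the gas phase lies 2.2 kcal/mol under the calculated value.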